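Look at the groups on the reacting atoms in `C1CC1/[CH:5]=[S+:4]/[O-:9].COC(=O)[C:3]#[C:2]C(F)(F)F>>COC(=O)[C:3]1=[C:2](C(F)(F)F)[O:9][S:4][C@H:5]1C1CC1`: a cyclopropyl group and one hydrogen on C5, a methyl ester group on C3, a trifluoromethyl group on C2. The step drawn here, read from left to right, is a 1,3-dipolar cycloaddition of a sulfine (a thiocarbonyl oxide) to an alkyne.

What is `[O-:9]/[S+:4]=[CH:5]/C1CC1`? It is a chain of three atoms, C5, S4 and O9, with a double bond from C5 to S4 and a single bond from S4 to O9. As drawn, S4 carries a formal positive charge and O9 a formal negative charge, and the molecule as a whole is neutral. The cyclopropyl group on C5 brings a three-membered ring of carbon atoms.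

And `COC(=O)[C:3]#[C:2]C(F)(F)F`? Its two reacting carbons, C2 and C3, share a triple bond, and each of them carries one substituent, the ester on C3 and the trifluoromethyl group on C2.

Which atoms meet? The carbon end of the chain, C5, bonds to C3, and the oxygen end, O9, bonds to C2. So C5-C3 forms and O9-C2 forms, and these two bonds join the molecules at both ends of the chain. C5-S4 drops to a single bond, and C3-C2 drops to a double bond. At the saddle point the reacting atoms form a ring of five atoms.

The product, `COC(=O)[C:3]1=[C:2](C(F)(F)F)[O:9][S:4][C@H:5]1C1CC1`, has a new five-membered ring with sulfur and oxygen side by side and with the formal charges gone. C5 is now a stereocentre, and C2 now bears O9 beside its trifluoromethyl group.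

Geometries from B3LYP-D3(BJ)/def2-SVP; on them electronic energies in the gas phase, barriers from the complex of the two partners. The two molecules first bind to a complex that lies 8.3 kcal/mol below them at B3LYP-D3(BJ)/def2-SVP; from the separated molecules the saddle point stands at 1.4 kcal/mol: the barriers here count from the complex, where the climb starts. Keep basis-set superposition in mind: with a double-zeta basis, partners that sit close use each other's basis functions, so the complex and the saddle point both come out a few kcal/mol too low relative to the separated molecules. +6.8 kcal/mol: by so much this step's barrier moves from B3LYP-D3(BJ)/def2-SVP, 9.7 kcal/mol, to ωB97M-V/def2-TZVP, 16.5 kcal/mol. The 613 steps of its class computed alike show +7.2 kcal/mol in the median for that change, eight of ten between +6.3 kcal/mol and +8.2 kcal/mol: this step lies inside that span. Add the class's median to a barrier at B3LYP-D3(BJ)/def2-SVP: in eight of ten or more of these steps the sum lay within 1.0 kcal/mol of the barrier at ωB97M-V/def2-TZVP; on a next step of the class allow for as much. For this step the sum is 16.9 kcal/mol and the barrier at ωB97M-V/def2-TZVP 16.5 kcal/mol: 0.4 kcal/mol apart, within the allowance; without the median added the miss is 6.8 kcal/mol; this step is itself among the 613 steps counted.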